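The groups on the reacting atoms can be read straight off the drawing: `[BH3-:5][NH3+:1].c1ccc(/[N:3]=[CH:8]/C2CC2)cc1>>[BH2:5][NH2:1].c1ccc([NH:3][CH2:8]C2CC2)cc1`. As drawn, from left to right, this step is a transfer of two hydrogens from an amine borane to an imine. On the left, `[BH3-:5][NH3+:1]` consists of one boron, B5, joined by a single bond to one nitrogen, N1, with three hydrogens on each of them. B5 carries a formal negative charge and N1 a formal positive charge. There is no carbon group on either atom. Of the three hydrogens on B5, H5 is the one that leaves, and of the three on N1, H1 is the one that leaves. The other molecule, `[CH:8](=[N:3]\c1ccccc1)/C1CC1`, has a C8-N3 double bond. N3 carries a phenyl ring and no hydrogen. C8 carries one hydrogen and a cyclopropyl group. Both rings stand right next to the reacting atoms: the phenyl ring is one bond from N3, and the cyclopropyl group is one bond from C8. The phenyl ring has six carbons, and the cyclopropyl group is a three-membered ring. Neither ring has a bond that changes in this step. Two bonds break, H1-N1 and B5-H5, and two bonds form, H1-N3 and H5-C8. C8-N3 drops to a single bond. What is new in `c1ccc([NH:3][CH2:8]C2CC2)cc1` is a hydrogen on N3 and a second hydrogen on C8, which is now a methylene carbon between the cyclopropyl group and the nitrogen. In `[BH2:5][NH2:1]`, B5 and N1 keep two hydrogens each, and the formal charges are gone. The geometries come from B3LYP-D3(BJ)/def2-SVP; the barriers, electronic energies in the gas phase, count from the separated molecules. This step's barrier reads 10.8 kcal/mol at B3LYP/def2-SVP and 3.5 kcal/mol at B3LYP-D3(BJ)/def2-SVP, a move by -7.3 kcal/mol. The class's own record, 52 steps computed alike: a median move of -7.4 kcal/mol, eight of ten from -8.0 kcal/mol to -6.5 kcal/mol: this step lies inside that span. For a next step of this class computed alike: add the class's median to the barrier at B3LYP/def2-SVP and allow for 0.9 kcal/mol: in eight of ten or more of these steps the sum lay that near the barrier at B3LYP-D3(BJ)/def2-SVP. For this step the sum is 3.4 kcal/mol and the barrier at B3LYP-D3(BJ)/def2-SVP 3.5 kcal/mol: 0.1 kcal/mol apart, within the allowance; with nothing added the two barriers lie 7.3 kcal/mol apart; this step is itself among the 52 steps counted. This step's barrier is better taken from ωB97M-V/def2-TZVP, which on the same geometries gives 11.2 kcal/mol.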